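`CC/[CH:1]=[N+:8](/C)[CH2-:6].C1CC1[C:4]#[CH:9]`

Two things stay fixed in both reactions: the alkyne `[CH:9]#[C:4]C1CC1`, which bears a cyclopropyl ring on C4 and a hydrogen on C9, and the frame of its partner, in which N8 holds a methyl group and the formal positive charge, C1 is drawn double to N8, and C6 is a methylene end with the formal negative charge. The ethyl member runs as `CC/[CH:1]=[N+:8](/C)[CH2-:6].C1CC1[C:4]#[CH:9]>>CC[C@H:1]1[N:8](C)[CH2:6][C:4](C2CC2)=[CH:9]1`, the hydrogen member as `C[N+:8](=[CH2:1])[CH2-:6].C1CC1[C:4]#[CH:9]>>C[N:8]1[CH2:1][CH:9]=[C:4](C2CC2)[CH2:6]1`. In each, two bonds form, C1-C9 and C6-C4. C1-N8 drops to a single bond, C9-C4 is drawn double in the product, and the formal charges are gone. The product holds a ring of five atoms, with the cyclopropyl ring still on C4.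

What differs? One group on C1: an ethyl group in `[CH2-:6]/[N+:8](C)=[CH:1]\CC`, a hydrogen in `[CH2:1]=[N+:8]([CH2-:6])C`. C1 is itself an atom that takes on a new bond, C1-C9. Three things have to be known. What happens to the barrier? Does C1-C9 stand anywhere else relative to C6-C4 at the transition state once the group is there? Where does each step end?

Before any energy is believed, its terms must be plain: the level is ωB97M-V/def2-TZVP//B3LYP-D3(BJ)/def2-SVP in the gas phase, the energies are given in electronic energy and a barrier is counted from the separated molecules, unless something else is named. For the step at hand, going from the hydrogen member to the ethyl member raises the barrier in electronic energy above the separated molecules at ωB97M-V/def2-TZVP//B3LYP-D3(BJ)/def2-SVP in the gas phase by 2.0 kcal/mol, from 1.0 kcal/mol to 3.0 kcal/mol.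

A barrier alone does not say where the group acts, and the bonds have to be inspected one at a time. The bond orders are of Wiberg's kind, in the IAO basis, at B3LYP-D3(BJ)/def2-SVP. The bond to inspect is C1-C9, on the carbon that carries the group, and its measure is C6-C4, at the other end of the forming ring. Has C1-C9 come to a different point from C6-C4 with the ethyl group in place? C1-C9 and C6-C4 are about equally far along at the transition state of the ethyl member. And with hydrogen on C1? C1-C9 and C6-C4 are about equally far along at the transition state of the hydrogen member. Read side by side, the two members are about the same in the mean share of their change in bond order that the two forming bonds have made, the share of its change in bond order that C1-C9 has made, the share of its change in bond order that C6-C4 has made and the synchronicity, all at the transition state.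

Where on the path do these saddle points lie? The transition state is early in both members.

Where does each step end? The reaction energy in electronic energy between the separate, relaxed molecules of the two sides at ωB97M-V/def2-TZVP//B3LYP-D3(BJ)/def2-SVP in the gas phase for the hydrogen member, -86.5 kcal/mol, is lower than that for the ethyl member, -85.4 kcal/mol.

One more thing has to be known: does the difference in barrier stay at the level that supplied the geometries? The barrier in electronic energy above the separated molecules at B3LYP-D3(BJ)/def2-SVP in the gas phase for the ethyl member, 0.3 kcal/mol, is higher than that for the hydrogen member, -1.3 kcal/mol.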